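Read the groups off the drawing first: `C[C:4](=[CH2:6])[O:7][CH2:1][C:2]#[C:9]C#N>>C[C:4]([CH2:6][C:9](C#N)=[C:2]=[CH2:1])=[O:7]`. You see a methyl group on C4, and C4 is double-bonded to the methylene end C6 and single-bonded to O7. O7 leads to the methylene carbon C1, C1 leads to the alkyne carbon C2, and the far alkyne carbon C9 carries the cyano group. As drawn, from left to right, this step is a propargyl Claisen-type [3,3]-sigmatropic rearrangement to an allene. Which bonds must change? C6-C9 forms and O7-C1 breaks. In the drawing you can also see that C4-O7 rises to a double bond and C6-C4 drops to a single bond. C1-C2 rises to a double bond, and C2-C9 ends as a double bond of the allene. The atoms C6, C4, O7, C1, C2 and C9 make up a ring of six at the transition state.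

What would you forecast from these structures alone? The forecaster reasoned that the six atoms would shift in a single pericyclic event, and it expected one stage with no intermediate. The forecaster argued that a new bond at the alkyne carbon C9 would make the climb harder. It expected the cyano group on C9 to make C9 a better partner for C6, and the methyl group on C4 should help too. From that balance it guessed a figure for the barrier. The forecaster assumed that O7-C1 would change before C6-C9, since attachment at the alkyne carbon should develop late. It expected the transition state to be central, roughly midway between the two ends of the path.

Now to the calculation. Unless the sentence names something else, read every energy as electronic energy at B3LYP-D3(BJ)/def2-SVP in the gas phase and every barrier as measured from the minimum at the reactant end of the path. By bond order is meant the Wiberg bond order in the IAO basis, by charge the IAO charge.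

Keep your eye on C6, C9 and the bond O7-C1: 1% into the stretch of the path in which the bonds change, the electronic energy at B3LYP-D3(BJ)/def2-SVP in the gas phase stands at 16.8 kcal/mol above the minimum at the reactant end of the path; C6-C9 is 2.57 Å long (bond order 0.06), O7-C1 is 1.44 Å long (0.91).

How high does the path climb? The climb comes out as a barrier that comes to 30.4 kcal/mol above the minimum at the reactant end of the path, in electronic energy at ωB97M-V/def2-TZVP//B3LYP-D3(BJ)/def2-SVP in the gas phase. Beside it stands a barrier that comes to 27.4 kcal/mol above the minimum at the reactant end of the path, in electronic energy at B3LYP-D3(BJ)/def2-SVP in the gas phase. The blind forecast of 29.0 kcal/mol for the barrier in electronic energy above the minimum at the reactant end of the path at B3LYP-D3(BJ)/def2-SVP in the gas phase lies 1.6 kcal/mol over the calculated value and counts as a hit.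

Where does the transition state lie? The transition state comes at 36% of the stretch of the path in which the bonds change. The blind forecast that the transition state would be central does not hold: early or late is judged here by the bond orders: on average the two forming and breaking bonds have come 33% of their way at the transition state (early under 40%, late over 60%), which makes it early; the place on the way, in per cent of the stretch, is a second measure.

Do the two bonds change together or one after the other? C6-C9 is half changed at 37% of the stretch of the path in which the bonds change, and O7-C1 is half changed at 60% of that stretch. The blind forecast that O7-C1 would change before C6-C9 along the path does not hold: along the path C6-C9 changes before O7-C1. As for the form of the profile, the forecast that the path would run in one stage holds: the path has a single stage.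

Now look again at C6-C9 and O7-C1: 51% into the stretch of the path in which the bonds change, the electronic energy at B3LYP-D3(BJ)/def2-SVP in the gas phase stands at 23.7 kcal/mol above the minimum at the reactant end of the path; C6-C9 is 1.73 Å long (bond order 0.73), O7-C1 is 1.63 Å long (0.63).

The path goes on beyond the point at 51% of that stretch: the energy there is still 45.5 kcal/mol above the minimum at the product end of the path. The calculation gives a reaction energy that comes to -21.8 kcal/mol between the minima at the two ends of the path, in electronic energy at B3LYP-D3(BJ)/def2-SVP in the gas phase.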